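The question is how high the barrier of the step `C/[N:9]=[C:7](C)/[CH:8]=[C:2](/c1ccc(F)cc1)[CH3:5]>>C[NH:9]/[C:7](C)=[CH:8]\[C:2](c1ccc(F)cc1)=[CH2:5]` stands, and what its transition state looks like.

The forecaster could see the drawn structures and the changing bonds; it could see no number of the calculation. The structures give this much. In the reactant, C2 carries the methyl carbon C5 and a fluorophenyl ring, and it is double-bonded to C8. C8 is joined by a single bond to C7, which carries a methyl group and is double-bonded to N9. N9 carries a methyl group of its own, and H5 is one of the hydrogens on C5. In the product, the former H5 sits on N9 and C5 is a methylene end. H5-N9 forms and H5-C5 breaks. C5-C2 and C8-C7 each rise to a double bond, while C2-C8 and C7-N9 each drop to a single bond.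

As drawn, from left to right, this step is a [1,5] sigmatropic shift of hydrogen from a methyl group, cis to the imine carbon and facing the lone pair of nitrogen, to the nitrogen of a 1-azadiene, giving a dienamine.

The forecaster reasoned that H5 would move toward a lone pair on an atom more electronegative than carbon. It expected some proton-like character in the transfer, and it thought that this should lower the barrier against a purely carbon-to-carbon transfer. The forecaster argued that breaking a methyl carbon-hydrogen bond in a constrained cyclic array would still weigh against the step, and it guessed a figure for the barrier. The forecaster judged that the fluorophenyl ring and the methyl groups would alter the barrier only slightly. The forecaster pictured H5 near the midpoint between C5 and N9, and it guessed a length for H5-C5 and one for H5-N9. The forecaster concluded that this near-symmetry would make the transition state central.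

The calculation locates a saddle point with a single imaginary frequency of 1779i cm-1, and the path runs in one stage. Take the new bond to nitrogen, which shows an H5-N9 distance of 1.02 Å at the product end of the path. On the way there, the saddle point holds an H5-N9 distance of 1.32 Å at the transition state. The forecast of 1.32 Å for H5-N9 was exactly right, which counts as a hit.

Turning to the bond that breaks, the reactant carries an H5-C5 distance of 1.10 Å at the reactant end of the path. The saddle point holds an H5-C5 distance of 1.39 Å at the transition state, and the forecast of 1.38 Å for H5-C5 was 0.01 Å too short, which counts as a hit.

For the bond changes, the charges are IAO charges and the bond orders are of Wiberg's kind, in the IAO basis, at B3LYP-D3(BJ)/def2-SVP. The two bonds to H5 stand at an H5-N9 bond order of 0.44 at the transition state and an H5-C5 bond order of 0.45. In the chain, the saddle point has a C5-C2 bond order of 1.29 and a C8-C7 bond order of 1.30. Beside them stand a C2-C8 bond order of 1.44 and a C7-N9 bond order of 1.51. Back at the migrating hydrogen, H5-N9 stands at 50% of its change in bond order, and H5-C5 stands at 53% of its change in bond order. The two forming and breaking bonds have made 51% of their change in bond order on average, with a synchronicity of 0.97 at the transition state. The motion of the hydrogen gives a second view of the same pair of bonds. H5-N9 makes up 53% of the stretching of the two forming and breaking bonds in the imaginary mode, and H5-C5 makes up 47% of the stretching of the two forming and breaking bonds in the imaginary mode. H5-C5 and H5-N9 are about equally far along at the transition state. The blind forecast that the transition state would be central holds: the transition state is central.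

That leaves the energy. For the energies, unless the sentence names something else, read every energy as electronic energy at ωB97X-D/def2-TZVP on geometries from B3LYP-D3(BJ)/def2-SVP in the gas phase and every barrier as measured from the reactant at its lowest located minimum. The balance of the step comes to a reaction energy of 1.1 kcal/mol at ωB97X-D/def2-TZVP//B3LYP-D3(BJ)/def2-SVP in the gas phase, in electronic energy, between the reactant and the product, each at its lowest located minimum.

What does a surrounding medium do to the climb? At B3LYP-D3(BJ)/def2-SVP, in electronic energy, the SMD (solvation model based on density) continuum model of acetonitrile in place of the gas phase moves the barrier, counted from the reactant at its lowest located minimum, by 0.3 kcal/mol: the two values count as about the same. At B3LYP-D3(BJ)/def2-SVP, in electronic energy, the SMD (solvation model based on density) continuum model of toluene in place of the gas phase moves the barrier, counted from the reactant at its lowest located minimum, by 0.1 kcal/mol: the two values count as about the same.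

Next comes the height of the saddle point itself. Level after level on the same structures (the saddle point and the minima on both sides, from B3LYP-D3(BJ)/def2-SVP), the barrier in electronic energy above the reactant at its lowest located minimum in the gas phase reads 23.4 kcal/mol at B3LYP-D3(BJ)/def2-SVP, 27.2 kcal/mol at B3LYP-D3(BJ)/6-31G(d), 26.7 kcal/mol at M06-2X/6-311+G(d,p), 26.6 kcal/mol at ωB97X-D/6-311+G(d,p) and 26.8 kcal/mol at ωB97X-D/def2-TZVP. The blind forecast of 33.0 kcal/mol for the barrier in electronic energy above the reactant at its lowest located minimum at ωB97X-D/def2-TZVP//B3LYP-D3(BJ)/def2-SVP in the gas phase was 6.2 kcal/mol too high.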